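`C[SiH:7](C)[CH2:5]/[CH:2]=[CH:3]/c1ccccc1>>C[SiH:7](C)[C@@H:3](c1ccccc1)[CH:2]=[CH2:5]`

`CC(C)(C)/[CH:3]=[CH:2]/[CH2:5][SiH:7](C)C>>CC(C)(C)[C@H:3]([SiH:7](C)C)[CH:2]=[CH2:5]`

Taken from left to right as drawn, the one reaction is a 1,3-silyl shift of an allylsilane and so is the other.

Both reactions work on the same set of atoms: a silicon, Si7, bearing two methyl groups and a hydrogen, and a three-carbon chain running C5, C2, C3. On the left-hand side of the phenyl member stands an allylsilane: Si7 is bonded to the methylene carbon C5, C5 is joined to C2, and C2 and C3 share a trans double bond, with a phenyl ring on C3. The left-hand side of the tert-butyl member has the same arrangement, with a tert-butyl group on C3 in place of the ring. On the right-hand side of each reaction, Si7 is bonded to C3, a stereocentre as drawn, and C5 is a terminal methylene end. The bond that the right-hand side has and the left-hand side has not is Si7-C3; the bond that is gone is Si7-C5. C5-C2 rises to a double bond, and C2-C3 drops to a single bond. The one group changed between the members is the one on C3: phenyl in one, tert-butyl in the other. On the left-hand side it sits on C3, a carbon of the double bond, two bonds from C5; on the right-hand side it sits on the carbon that bears Si7.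

Lower means further towards the negative; at 1.0 kcal/mol or less apart, two reaction energies are too close to call; at neither level is a structure relaxed again: reactants and products stand as optimised at B3LYP-D3(BJ)/def2-SVP; both reaction energies are defined alike: the difference between the reactant and the product, each at its lowest located minimum, with the left-hand side subtracted; the four reaction energies are electronic energies, computed for the gas phase. Taken at B3LYP-D3(BJ)/def2-SVP, the reaction energy is 5.4 kcal/mol in the phenyl member's case and 4.2 kcal/mol in the tert-butyl member's; the two differ by 1.2 kcal/mol, with the tert-butyl member the lower. For the reaction energy at ωB97M-V/def2-TZVP the calculation returns 3.6 kcal/mol for the phenyl member and 4.0 kcal/mol for the tert-butyl member: too close to call, the difference being 0.4 kcal/mol. The tert-butyl member's reaction energy less the phenyl member's equals the energy of an exchange on paper, in which the tert-butyl member's reaction runs forwards and the phenyl member's backwards. The step from B3LYP-D3(BJ)/def2-SVP to ωB97M-V/def2-TZVP changes the reaction energy of the phenyl member by -1.8 kcal/mol and that of the tert-butyl member by -0.2 kcal/mol; the difference between the two changes by 1.6 kcal/mol, from -1.2 kcal/mol to +0.4 kcal/mol. For this class the count runs over 245 pairs, which draw on 186 reactions: one reaction energy shifts by 0.8 kcal/mol and a pair's difference by 0.6 kcal/mol (median sizes); in eight pairs out of ten the difference changes by 1.6 kcal/mol at most; 137 pairs can be ranked at B3LYP-D3(BJ)/def2-SVP, and at ωB97M-V/def2-TZVP the ranking is unchanged in 94, reversed in none and lost, as too close, in 43; this pair was itself counted. If a further pair from the class is to be judged, the difference at ωB97M-V/def2-TZVP can be put equal to the one at B3LYP-D3(BJ)/def2-SVP, a rule that is off by 1.6 kcal/mol or less eight times out of ten; of the 137 ranked pairs the ranking survives in 94; the 0.6 kcal/mol of a difference compares with 0.8 kcal/mol for a reaction energy on its own: larger, though not double; the counts compare one setting with the other and give no verdict on either level. For this pair the rule is off by 1.6 kcal/mol, a miss within the 1.6 kcal/mol that covers eight pairs in ten; the ranking that can be given at B3LYP-D3(BJ)/def2-SVP, with the tert-butyl member lower, is too close to call at ωB97M-V/def2-TZVP.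

How often such an estimate holds was counted on some computed cases of the class; for further cases it may hold less often.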